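What happens to this molecule in this step, and how should I read its reaction energy?

Start with the groups at the reacting atoms, as they stand in the drawing: `CC(=O)OC[C:5](=O)[O:4]/[CH:3]=[N:2]/C>>CC(=O)OC[C:5](=O)[N:2](C)[CH:3]=[O:4]`. As drawn, from left to right, this step is a Mumm rearrangement. On the left is one open-chain molecule. C5 is a carbonyl carbon; besides its doubly bound oxygen it carries a methylene group bearing an acetoxy group, and a single bond ties it to O4. O4 is singly bound to C3, a carbon with one hydrogen, and C3 is doubly bound to N2, which bears a methyl group. Along the chain C5, O4, C3, N2, the two atoms that become bonded stand at the ends. No ring appears on either side, and no atom bears a formal charge. On the right is again one molecule, an isomer of the first, in which N2 carries a methyl group and two carbonyl groups: the one at C5 and a formyl group made up of C3 and O4. The new bond on the product side is N2-C5, and the bond O4-C5 is gone. C3-O4 rises to a double bond, and C3-N2 drops to a single bond.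

A single level serves throughout, B3LYP-D3(BJ)/def2-SVP in the gas phase, for geometries and harmonic frequencies too; throughout this class one molecule becomes another; both reaction energies are taken between the reactant and the product, each at its lowest located minimum, the reactant side's energy being taken off the product side's; each species counts as an ideal gas at 1 atm, 298.15 K. This step's reaction energy is -19.3 kcal/mol in electronic energy and -18.0 kcal/mol in free energy: a correction of +1.3 kcal/mol. +0.8 kcal/mol is the entropy term by itself: with the count of molecules unchanged, translation carries over and rotation nearly so; the remaining +0.5 kcal/mol of the correction comes from zero-point energy and thermal enthalpy. Across all classes, over 14,077 computed steps in which one molecule becomes another (none larger than 26 non-hydrogen atoms), 0.0 kcal/mol is the median correction, and from -1.7 kcal/mol to +2.8 kcal/mol lie four in five; for any such step of a class not counted here the electronic reaction energy stands as the estimate; margin 2.8 kcal/mol. For the 147 steps counted in this class alone the correction has a median of +1.7 kcal/mol and spans +1.0 kcal/mol to +2.3 kcal/mol in four cases of five; this step lies inside that range. To estimate the reaction energy in free energy of a further step of this class, add 1.7 kcal/mol to its electronic reaction energy and allow 0.7 kcal/mol, that range's farthest reach from its median; such a margin covers the correction alone and says nothing of how accurate either reaction energy is. Here the rule by the count of molecules leaves -19.3 kcal/mol as it stands, and the calculation gives -18.0 kcal/mol: a gap of 1.3 kcal/mol, inside that rule's margin of 2.8 kcal/mol. The class's rule yields -19.3 kcal/mol plus 1.7 kcal/mol, that is -17.6 kcal/mol, and leaves 0.4 kcal/mol to the computed -18.0 kcal/mol: inside the class's margin of 0.7 kcal/mol; on this step the class's rule is the closer of the two.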